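`C[C@H:5]([CH3:8])[Se@:3](c1ccc(Cl)cc1)=[O:9]`

Three groups sit on the selenium atom Se3 of the reactant `CC(C)[Se@@](=O)c1ccc(Cl)cc1`: the oxygen O9, a benzene ring with chlorine para to selenium, and the carbon C5 of an isopropyl group. The reaction as drawn is `C[C@H:5]([CH3:8])[Se@:3](c1ccc(Cl)cc1)=[O:9]>>C[CH:5]=[CH2:8].Clc1ccc([Se:3][OH:9])cc1`. As drawn, from left to right, this step is a selenoxide syn elimination. Next to selenium, C5 bears one hydrogen and two methyl groups. Only one of these methyl groups takes part in the bond changes: its carbon is labelled C8, and one of its three hydrogens is named H8. The other methyl group, the hydrogen on C5 and the remaining two hydrogens on C8 carry no label, and each stays on its carbon. The reacting atoms are therefore linked as a chain in the reactant, with O9 on Se3, Se3 on C5, C5 on C8 and C8 on H8. The H8-O9 bond forms, which joins the two ends of this chain. The H8-C8 bond breaks, and the C5-Se3 bond breaks, so two bonds are lost and the one molecule on the left gives two on the right. The C8-C5 bond rises to a double bond. The selenium-oxygen link is a double bond as drawn on the left and a single bond as drawn on the right. New in the propene `C=CC` is the double bond, and new in the selenenic acid `O[Se]c1ccc(Cl)cc1` is the hydroxyl group on selenium, whose only carbon neighbour is now the chlorinated benzene ring. B3LYP-D3(BJ)/def2-SVP, gas phase, for energies, geometries and harmonic frequencies alike; in this class one molecule passes through the saddle point, and both barriers count from the reactant at its lowest located minimum. Added here is the change in zero-point energy, the energy that a molecule's vibrations keep even at absolute zero. This reaction's barrier: 17.5 kcal/mol in electronic energy, 14.2 kcal/mol with zero-point energy; the correction is -3.3 kcal/mol. 69 reactions counted for the class: a median correction of -3.6 kcal/mol, four in five between -3.9 kcal/mol and -3.3 kcal/mol. Taking 3.6 kcal/mol off the electronic barrier of each of these reactions gave the one with zero-point energy to within 0.3 kcal/mol in at least four cases in five: the margin to keep. Here: 13.9 kcal/mol with the median correction, 14.2 kcal/mol by the calculation: 0.3 kcal/mol apart, inside the margin. With the geometries unchanged, a better level, ωB97M-V/def2-TZVP, gives this step an electronic barrier of 25.8 kcal/mol.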